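`C[B:3](C)[CH2:8][C:1](C(F)(F)F)=[O:2]`

The two molecules share one skeleton. A boron atom, B3, carries two methyl groups and is bonded to the methylene carbon C8. C8 is bonded to the carbonyl carbon C1, and C1 carries the carbonyl oxygen O2. Only the group on C1 differs: a trifluoromethyl group in `C[B:3](C)[CH2:8][C:1](=[O:2])C(F)(F)F` and a methyl group in `C[B:3](C)[CH2:8][C:1](C)=[O:2]`. C1 is itself a reacting atom, standing between C8 and O2. For the trifluoromethyl member the step is written `C[B:3](C)[CH2:8][C:1](C(F)(F)F)=[O:2]>>C[B:3](C)[O:2][C:1](C(F)(F)F)=[CH2:8]`. B3 moves from carbon to oxygen: B3-O2 forms, B3-C8 breaks, C8-C1 rises to a double bond and C1-O2 drops to a single bond. The same four bonds change in the methyl member.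

The forecaster reasoned that two effects of the trifluoromethyl group would pull in opposite directions. That group should drain electron density from the carbonyl and leave O2 a weaker donor toward the empty orbital on boron. This loss should raise the barrier. The breaking of B3-C8 should put carbanion-like character on C8 and pass it through C1 into the carbonyl. An electron-poor carbonyl should stabilise that charge and lower the barrier. A methyl group should slightly disfavour the same charge. The forecaster judged that the second effect would outweigh the loss of donor strength at O2. The forecaster expected the trifluoromethyl member to have the lower barrier and guessed a definite gap between the two.

Barriers are counted from the reactant at its lowest located minimum; unless something else is named they are given in electronic energy, in the gas phase, at ωB97M-V/def2-TZVP//B3LYP-D3(BJ)/def2-SVP. The blind forecast that the trifluoromethyl member would have the lower barrier does not hold: the barrier in electronic energy above the reactant at its lowest located minimum at ωB97M-V/def2-TZVP//B3LYP-D3(BJ)/def2-SVP in the gas phase for the trifluoromethyl member, 15.5 kcal/mol, is higher than that for the methyl member, 8.4 kcal/mol. On the size of the gap, the blind forecast of 2.0 kcal/mol for the gap by which the trifluoromethyl member would lie below the other, both barriers taken in electronic energy above the reactant at its lowest located minimum at ωB97M-V/def2-TZVP//B3LYP-D3(BJ)/def2-SVP in the gas phase, came out 9.1 kcal/mol too large. Set member against member, the barrier in electronic energy above the reactant at its lowest located minimum at ωB97M-V/def2-TZVP//B3LYP-D3(BJ)/def2-SVP in the gas phase of the trifluoromethyl member lies 7.1 kcal/mol above that of the methyl member.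

C1 carries the varied group and is bonded to O2. The question at each transition state is how close boron has come to that oxygen. For this contact, B3-O2 at the transition state of the methyl member, 1.57 Å, is shorter than that bond at the transition state of the trifluoromethyl member, 1.63 Å. Now the bond that boron leaves, on the other side of C1. At the carbon end, B3-C8 at the transition state of the trifluoromethyl member, 1.85 Å, is shorter than that bond at the transition state of the methyl member, 1.89 Å. Bond orders give the progress of each bond; the bond orders are of Wiberg's kind, in the IAO basis, at B3LYP-D3(BJ)/def2-SVP. The two members are about the same in the share of its change in bond order that B3-O2 has made and the share of its change in bond order that B3-C8 has made, all at the transition state. Within the trifluoromethyl member, B3-O2 is further along than B3-C8 at the transition state of the trifluoromethyl member. As for the place of the saddle point on the path, the transition state is central in both members.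

The step ends at `[CH2:8]=[C:1]([O:2][B:3](C)C)C(F)(F)F` and `[CH2:8]=[C:1](C)[O:2][B:3](C)C`, with B3 on O2 and a double bond between C8 and C1. For this end of the path, the reaction energy in electronic energy between the separate, relaxed molecules of the two sides at ωB97M-V/def2-TZVP//B3LYP-D3(BJ)/def2-SVP in the gas phase for the trifluoromethyl member, -18.8 kcal/mol, is lower than that for the methyl member, -17.3 kcal/mol. The method that supplied the geometries has its own barriers, and the barrier in electronic energy above the reactant at its lowest located minimum at B3LYP-D3(BJ)/def2-SVP in the gas phase for the trifluoromethyl member, 16.6 kcal/mol, is higher than that for the methyl member, 9.7 kcal/mol.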